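`[H]/N=[CH:9]/[C:4](O)=[CH:5]\N`

The ring of atoms in which the bonds change has four members at the saddle point, C4, C5, H9 and C9, and the step is drawn as `[H]/N=[CH:9]/[C:4](O)=[CH:5]\N>>N=[C:9]=[C:4](O)[CH2:5]N`. This step is classed by the bonds that change in it: a carbon-hydrogen bond forms, a carbon-hydrogen bond breaks, a carbon-carbon single bond becomes a double bond and a carbon-carbon double bond becomes a single bond; the other members are steps that start from one molecule, taken from a public data set and computed anew, that share this pattern. Membership goes by the changing bonds and by which of them share an atom, not by what else the molecule bears; the largest member has 8 non-hydrogen atoms. The reactant is an open chain of three carbon atoms, with a nitrogen atom on each end carbon and an oxygen atom on the middle one. C9 stands at one end of the chain: it carries the hydrogen H9 and a double bond to an imine nitrogen, which bears one hydrogen of its own. C4, the middle carbon, carries a hydroxyl group and no hydrogen, with a single bond to C9 and a double bond to C5. C5 stands at the other end and carries an amino group and one hydrogen. C9 and C5 have no bond to each other, and each is bonded to C4. C5-H9 forms and C9-H9 breaks. C4-C9 rises to a double bond and C4-C5 drops to a single bond. The product is a ketenimine: C9 now bears no hydrogen and carries double bonds to nitrogen and to C4, and C5 is a methylene carbon with the former H9, a second hydrogen and the amino group. Measured from the minimum at the reactant end of the path, the two barriers share one level, B3LYP-D3(BJ)/def2-SVP in the gas phase, which also gave geometries and harmonic frequencies; in this class one molecule passes through the saddle point. Zero-point energy is what a molecule's vibrations keep at absolute zero; a barrier takes in its change from starting point to saddle point. This step's barrier: 77.7 kcal/mol in electronic energy, 73.5 kcal/mol with zero-point energy; the correction is -4.2 kcal/mol. 194 steps counted for the class: a median correction of -4.1 kcal/mol, four in five between -4.6 kcal/mol and -3.4 kcal/mol; this step's correction lies inside that range. Taking 4.1 kcal/mol off the electronic barrier of each of these steps gave the one with zero-point energy to within 0.7 kcal/mol in at least four cases in five: the margin to keep. The rule's answer for this step is 73.6 kcal/mol, the calculated barrier 73.5 kcal/mol; they part by 0.1 kcal/mol: inside the margin.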